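How far along its path does the saddle point lie for the step `CC(C)C[C@@:8]1(C)[CH:5]=[CH:2][CH2:3]1>>CC(C)C/[C:8](C)=[CH:5]/[CH:2]=[CH2:3]`, and does this step go with others of its kind?

Start with the bonds that have to change, reading the labels across the arrow. C8-C3 breaks. C8-C5 is drawn single on the left and rises to a double bond. C2-C3 is also drawn single on the left and rises to a double bond. C5-C2 is drawn double on the left and drops to a single bond. No new bond appears between atoms that were apart in the reactant.

As drawn, from left to right, this step is an electrocyclic ring opening of a cyclobutene.

Now look at what the reacting atoms carry. The reactant has one ring of four carbon atoms, with one double bond in it. Walk round the ring by label: C8 is bonded to C5, C5 is doubly bonded to C2, C2 is bonded to C3, and C3 is bonded back to C8. C8 carries two groups outside the ring, a methyl group and an isobutyl group. The isobutyl group is attached through a methylene carbon, and the next carbon out is the branch point, with two methyl groups on it. C8 therefore has four carbon neighbours and no hydrogen, and it is drawn with a defined configuration. C5 and C2 carry one hydrogen each and no other group. C3 is a ring methylene carbon with two hydrogens and no substituent. Of the two atoms joined by C8-C3, then, C8 bears both groups and C3 bears hydrogen alone.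

The product is an open-chain diene, and the chain runs C8, C5, C2, C3. C3 is now a terminal methylene carbon, doubly bonded to C2. C2 is singly bonded to C5, and C5 is doubly bonded to C8. C8 keeps its methyl and isobutyl groups and has three carbon neighbours. It is no longer a stereocentre. C5 and C2 still carry one hydrogen each, and C3 still carries two. No hydrogen moves, and no atom is gained or lost, so reactant and product are isomers. Counting across the arrow, the drawing goes from one ring to none and from one double bond to two.

Counted from the minimum at the reactant end of the path, the energies are electronic, at B3LYP-D3(BJ)/def2-SVP in the gas phase; how far a bond has come is measured by the share made of its change in Wiberg bond order from end to end of the path. The step has a barrier of 35.9 kcal/mol and a reaction energy of -12.1 kcal/mol. The saddle point has C8-C3 at 2.22 Å (bond order 0.55). The breaking bond has come 47% of its way at the saddle point; the 210 steps of its class computed alike show a median of 45%, eight of ten between 41% and 49%: this step lies inside that span. These steps split at their median reaction energy, -9.5 kcal/mol: the more downhill half has its saddle points at a median of 46%, the other half at 43%: 3 points apart, the more downhill half the further along, but step by step no tie bears it out (a correlation of +0.08 between reaction energy and progress): in this class the two halves do not part clearly; this step is of the more downhill half. Three classes, computed alike and ordered by their median reaction energies, each with that median and, behind it, the median of how far the bonds have come at its saddle points: 120 steps of the kind an epoxidation of an alkene by a peracid (the Prilezhaev reaction): -52.6 kcal/mol, 28%; 66 steps of the kind a transfer of two hydrogens from formic acid to a carbonyl group, drawn as one step: -17.7 kcal/mol, 42%; this step's own class, 210 steps: -9.5 kcal/mol, 45%. Eight of ten or more of the steps of this step's class keep within 4 points of its median; allow for as much on a next step of the class.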